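`Br[C:7]1=[C:4](c2ccccc2)[O:2][C:6](=[O:1])[C:9]1=[O:3]`

Bromine sits on C7 and a phenyl group on C4, the two ends of the carbon-carbon double bond in a five-membered ring; C7 is also bonded to the ketone carbon C9, and C4 to the ring oxygen O2, which links it to the ester carbonyl carbon C6. The step as drawn is `Br[C:7]1=[C:4](c2ccccc2)[O:2][C:6](=[O:1])[C:9]1=[O:3]>>[O+:1]#[C-:6].Br[C:7]([C:4](c1ccccc1)=[O:2])=[C:9]=[O:3]`. As drawn, from left to right, this step is a loss of carbon monoxide from a furan-2,3-dione to an alpha-oxoketene. Two bonds break, O2-C6 and C6-C9, and both belong to C6. This carbon departs with its oxygen O1 as carbon monoxide, `[C-:6]#[O+:1]`, where C6-O1 is drawn as a triple bond with a formal charge on each atom. The remaining atoms form the open chain `[O:3]=[C:9]=[C:7](Br)[C:4](=[O:2])c1ccccc1`. In that chain, O2-C4 rises to a double bond, which makes O2 the oxygen of a ketone carbonyl on the phenyl-bearing C4. C7-C4 drops to a single bond, and C9-C7 rises to a double bond. C9 is now drawn with double bonds to both C7 and O3, and bromine shares C7 with the ketone carbon C4. No structure was relaxed in a solvent model: each such model acts on the gas-phase geometries as they are; every barrier is taken from the reactant at its lowest located minimum; barriers are told in electronic energy, at B3LYP-D3(BJ)/def2-SVP. In the gas phase this step's barrier is 34.7 kcal/mol; in a conductor-like polarizable continuum model of toluene it is 36.2 kcal/mol: the change of medium shifts the barrier by +1.5 kcal/mol. Among the steps counted for the class, 368 in all, the barrier shifts by a median of +1.7 kcal/mol, in eight of ten steps by +0.9 kcal/mol to +2.0 kcal/mol; this step is one of the counted; it lies within that span. If a further step of this class is in question, its barrier in the gas phase plus 1.7 kcal/mol stands for the one in the conductor-like model of toluene, plus or minus 0.8 kcal/mol, the span's greatest distance from the median; what the margin covers is the shift's spread among the counted steps, not a model's error. Taking this step as the case, 34.7 kcal/mol plus 1.7 kcal/mol is 36.4 kcal/mol; the calculation in the conductor-like model of toluene gives 36.2 kcal/mol, so that 0.2 kcal/mol lies between the two, inside the margin; the barrier in the gas phase, left as it is, lies 1.5 kcal/mol from the value computed in the conductor-like model of toluene.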